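Let us start with what stands on the board. One partner is `C[C:1](=O)[OH:7]`: C1 carries a methyl group, a doubly bonded oxygen, and the hydroxyl oxygen O7. The other is `O[N:4]=[CH2:2]`: C2 is a terminal methylene carbon, doubly bonded to N4, and N4 bears a hydroxyl group of its own. The product is `C[C:1](=O)[CH2:2][N:4](O)[OH:7]`, where C2 sits between C1 and N4, and N4 now holds two hydroxyl groups.

We read the changes off the drawings. C1-C2 forms. O7-N4 forms. C1-O7 breaks. C2-N4 drops to a single bond. In effect the acetyl part goes to the methylene carbon and the hydroxyl group goes to nitrogen, all in the same step. At the saddle point the reacting atoms C1, C2, N4 and O7 form a ring of four atoms.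

Now we want energies, and we fix our convention: the level is B3LYP-D3(BJ)/def2-SVP in the gas phase and the energies are given in electronic energy, unless something else is named; a barrier is counted from the separated molecules. The saddle point and the minima on both sides were optimised there, and the other levels are single points on those structures.

How high is the barrier for this four-atom exchange, and what does each of the three levels make of it? For this step the barrier in electronic energy above the separated molecules in the gas phase, always with the saddle point and the minima on both sides as optimised at B3LYP-D3(BJ)/def2-SVP, comes to 71.9 kcal/mol at B3LYP-D3(BJ)/def2-SVP, 84.4 kcal/mol at M06-2X/def2-TZVP and 80.4 kcal/mol at ωB97M-V/def2-TZVP.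

How far does each of the other two numbers stand from that of the geometry's own level? We take them in the same order. For this saddle point, set against B3LYP-D3(BJ)/def2-SVP, M06-2X/def2-TZVP//B3LYP-D3(BJ)/def2-SVP raises the barrier, counted from the separated molecules, by 12.5 kcal/mol, both in electronic energy in the gas phase. Then the remaining level: set against B3LYP-D3(BJ)/def2-SVP, ωB97M-V/def2-TZVP//B3LYP-D3(BJ)/def2-SVP raises the barrier, counted from the separated molecules, by 8.6 kcal/mol, both in electronic energy in the gas phase.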